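A: The bonds to make and break can be read from `C[C:6](=[CH2:4])[CH-:9][N+:1](c1ccc(F)cc1)=[CH2:8]>>C[C:6]1=[CH:9][N:1](c2ccc(F)cc2)[CH2:8][CH2:4]1`. C8-C4 forms. N1-C8 drops to a single bond, C6-C4 drops to a single bond, and C9-C6 rises to a double bond.

B: Which atoms carry the formal charges at the start?

A: N1 carries the plus charge and C9 the minus charge. N1 also bears the fluorophenyl group, and C6 bears the methyl group. The chain C8, N1, C9, C6, C4 has five atoms, with C8 and C4 as its two methylene ends.

B: And what is left at the end of the step?

A: Neither charge remains in the product `C[C:6]1=[CH:9][N:1](c2ccc(F)cc2)[CH2:8][CH2:4]1`, which holds a five-membered ring. C9 keeps its one hydrogen and ends as a ring carbon, doubly bonded to C6.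

B: What do we call this step?

A: The step drawn here, read from left to right, is a 1,5-electrocyclisation of a C-vinyl azomethine ylide.

B: Then here are the open questions. How high is the barrier, how far does that figure move from one kind of energy to the next, and where does the step end?

A: We start with a convention: barriers are counted from the reactant at its lowest located minimum; unless something else is named they are given in electronic energy, in the gas phase, at ωB97M-V/def2-TZVP//B3LYP-D3(BJ)/def2-SVP. The calculation gives a barrier above the reactant at its lowest located minimum, in electronic energy at ωB97M-V/def2-TZVP//B3LYP-D3(BJ)/def2-SVP in the gas phase that comes to 8.3 kcal/mol.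

B: That is the bare electronic figure. What is the next rung on the ladder of kinds?

A: Next comes a barrier above the reactant at its lowest located minimum, in electronic energy with zero-point energy at ωB97M-V/def2-TZVP//B3LYP-D3(BJ)/def2-SVP in the gas phase that comes to 8.2 kcal/mol.

B: And the enthalpy? What is that term, exactly?

A: The enthalpy of activation is the difference in enthalpy between the saddle point and the reactant. For this step we have a barrier above the reactant at its lowest located minimum, in enthalpy at ωB97M-V/def2-TZVP//B3LYP-D3(BJ)/def2-SVP in the gas phase that comes to 7.6 kcal/mol.

B: Now the free energy, with plain harmonic modes.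

A: That treatment brings a barrier above the reactant at its lowest located minimum, in free energy (harmonic, 1 atm) at ωB97M-V/def2-TZVP//B3LYP-D3(BJ)/def2-SVP in the gas phase that comes to 9.2 kcal/mol.

B: And with the low modes treated after Grimme?

A: The step then carries a barrier above the reactant at its lowest located minimum, in free energy (low modes after Grimme, 1 atm) at ωB97M-V/def2-TZVP//B3LYP-D3(BJ)/def2-SVP in the gas phase that comes to 8.8 kcal/mol.

B: The last rung is the standard state. What does a change of standard state do to each of those two treatments?

A: The harmonic treatment now has a barrier above the reactant at its lowest located minimum, in free energy (harmonic, 1 M) at ωB97M-V/def2-TZVP//B3LYP-D3(BJ)/def2-SVP in the gas phase that comes to 9.2 kcal/mol. The treatment after Grimme has a barrier above the reactant at its lowest located minimum, in free energy (low modes after Grimme, 1 M) at ωB97M-V/def2-TZVP//B3LYP-D3(BJ)/def2-SVP in the gas phase that comes to 8.8 kcal/mol.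

B: And where does the step lead?

A: The step has a reaction energy of -44.8 kcal/mol between the minima at the two ends of the path, in electronic energy at B3LYP-D3(BJ)/def2-SVP in the gas phase. The calculation finds a reaction energy of -48.4 kcal/mol between the minima at the two ends of the path, in electronic energy at ωB97M-V/def2-TZVP//B3LYP-D3(BJ)/def2-SVP in the gas phase.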